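`C=C[C:7]#[N+:8][O-:3].COC[C:9](C)=[S:6]`

I begin with what both reactions share. The partner is the same: `COC[C:9](C)=[S:6]`. Its C9 carries a methyl group, a methoxymethyl group and a double bond to S6. The other molecule has the same chain in both cases: C7 triply bonded to N8, and N8 bonded to O3, with the formal charges on N8 and O3.

I write out the vinyl member: `C=C[C:7]#[N+:8][O-:3].COC[C:9](C)=[S:6]>>C=C[C:7]1=[N:8][O:3][C@:9](C)(COC)[S:6]1`. Now the chloro member: `Cl[C:7]#[N+:8][O-:3].COC[C:9](C)=[S:6]>>COC[C@@:9]1(C)[O:3][N:8]=[C:7](Cl)[S:6]1`.

I read the bonds off these drawings. C7-S6 forms. O3-C9 forms. C7-N8 drops to a double bond. S6-C9 drops to a single bond. The product ring has five atoms: C7, N8, O3, C9 and S6.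

One thing differs. The group on C7 is vinyl in one member and chloro in the other. C7 gains a bond in this step. The varied group therefore sits directly on a reacting atom.

I have four questions. What does this change do to the barrier? How far has each new bond come at the transition state? What charge sits on C7 there? Where does each step end?

I take the barrier now. Energies are given in electronic energy at ωB97M-V/def2-TZVP//B3LYP-D3(BJ)/def2-SVP in the gas phase, unless something else is named, and a barrier is counted from the separated molecules. Going from the vinyl member to the chloro member lowers the barrier in electronic energy above the separated molecules at ωB97M-V/def2-TZVP//B3LYP-D3(BJ)/def2-SVP in the gas phase by 1.4 kcal/mol, from 3.3 kcal/mol to 1.9 kcal/mol.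

Next I look at each transition state. By bond order is meant the Wiberg bond order in the IAO basis, by charge the IAO charge, at B3LYP-D3(BJ)/def2-SVP. I take C7-S6 now, the new bond at the atom with the varied group. The share of its change in bond order that C7-S6 has made at the transition state of the vinyl member, 25%, is larger than that at the transition state of the chloro member, 19%. Then O3-C9, the other new bond. O3-C9 has covered 22% of the way to its product bond order at the transition state of the vinyl member. For the chloro member, O3-C9 has covered 17% of the way to its product bond order at the transition state of the chloro member.

Does one new bond run ahead of the other within a member? C7-S6 and O3-C9 are about equally far along at the transition state of the vinyl member, and C7-S6 and O3-C9 are about equally far along at the transition state of the chloro member. Where on the path do these transition states sit? The transition state is early in both members.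

Now the atom with the group. The charge on C7 at the transition state of the chloro member, -0.05 e, is more negative than that at the transition state of the vinyl member, 0.05 e. I check the other reacting atoms too. The two members are about the same in the charge on O3, the charge on S6 and the charge on C9, all at the transition state.

Where does each step end? Both products hold the closed ring. The reaction energy in electronic energy between the separate, relaxed molecules of the two sides at ωB97M-V/def2-TZVP//B3LYP-D3(BJ)/def2-SVP in the gas phase for the vinyl member, -49.6 kcal/mol, is higher than that for the chloro member, -57.7 kcal/mol.

One comparison remains, at the geometry's own level. The barrier in electronic energy above the separated molecules at B3LYP-D3(BJ)/def2-SVP in the gas phase for the vinyl member, -0.9 kcal/mol, is higher than that for the chloro member, -2.5 kcal/mol.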